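`N#[C:3][NH:7][C:4](N)=[O:2]`

Two bonds concern you here, C3-O2 to be made and N7-C3 to be broken, and you read them off this reaction: `N#[C:3][NH:7][C:4](N)=[O:2]>>[H]/[N:7]=[C:4](\N)[O:2][C:3]#N`. Sorted by what happens to the bonds, this step stands with steps that start from one molecule, from two public data sets, recomputed alike, in which likewise a carbon-oxygen bond forms, a carbon-nitrogen bond breaks, a carbon-nitrogen single bond becomes a double bond and a carbon-oxygen double bond becomes a single bond. The class takes in which changing bonds share an atom and leaves out all else in a structure; in size the members go up to 10 non-hydrogen atoms.

What is the molecule on the left? It is cyanourea, a urea whose nitrogen N7 carries a cyano group. Take the reacting atoms one at a time. C3 is the carbon of that cyano group, triply bonded to its unlabelled nitrogen and singly bonded to N7. N7 stands between C3 and the carbonyl carbon C4, and it bears one hydrogen. C4 carries the double bond to O2 and, as its third substituent, an amino group. Where does the cyano group go? It passes from N7 to O2, the carbonyl oxygen of the same molecule, and at the saddle point C3, N7, C4 and O2 form a ring of four atoms. What is new in the product? O2 now links C4 and C3, and the product is a cyanate. C4-O2 drops to a single bond. N7-C4 rises to a double bond, so N7 is now an imine nitrogen.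

Gas phase, electronic energies, barriers from the minimum at the reactant end of the path; the geometries come from B3LYP-D3(BJ)/def2-SVP. Between B3LYP/def2-SVP and B3LYP-D3(BJ)/def2-SVP this step's barrier moves by +0.3 kcal/mol: from 58.5 kcal/mol to 58.8 kcal/mol. Among the 122 steps of its class computed alike the median move is +0.3 kcal/mol; between -0.5 kcal/mol and +1.0 kcal/mol lie eight of ten: this step lies inside that span. In the median the class hardly moves, by +0.3 kcal/mol: what matters is the allowance; take the barrier at B3LYP/def2-SVP of a next step computed alike and add the median of its class; the barrier at B3LYP-D3(BJ)/def2-SVP should lie within 0.8 kcal/mol of that: in the class itself that held for eight of ten or more of the steps. Taken as it is, this step's barrier at B3LYP/def2-SVP misses the one at B3LYP-D3(BJ)/def2-SVP by 0.3 kcal/mol; once the median is added the distance is 0.0 kcal/mol (the sum: 58.8 kcal/mol): within the allowance. The 122 steps counted include this step.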